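We start with what stands on the board before anything changes: `Cl[C:1](=[CH2:6])[CH:2]=[O:9].C1CO[CH:5]=[CH:3]C1>>Cl[C:1]1=[CH:2][O:9][C@@H:3]2CCCO[C@@H:5]2[CH2:6]1`. On the left we have an aldehyde whose carbonyl carbon is joined to a chlorine-bearing alkene carbon with a methylene end, and beside it a six-membered cyclic enol ether. As drawn, two bonds form, C6-C5 and O9-C3, and a new six-membered ring closes onto the old one. In the calculation, at the reactant end of the path the two partners lie side by side in one complex.

The Wiberg bond orders (IAO basis, at B3LYP-D3(BJ)/def2-SVP) of the bonds that change, each at the reactant end of the path, at the transition state and at the product end: C6-C5 0.01, 0.53, 0.98; O9-C3 0.01, 0.26, 0.92; C1-C2 1.03, 1.33, 1.77; C6-C1 1.82, 1.33, 1.02; C2-O9 1.88, 1.54, 1.06; C5-C3 1.79, 1.35, 0.97.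

C6 is the methylene end of the chloro aldehyde and C5 is the ring carbon that carries the ether oxygen; O9 is the carbonyl oxygen and C3 is the alkene carbon next to the ring's methylene groups. For these two new bonds the calculation finds that among the bonds that form or break the one furthest along at the transition state is C6-C5, which forms, at 53% of its change in bond order; the one least far along is O9-C3, which forms, at 28%. C6-C5 makes up 81% of the stretching of the two forming bonds in the transition state's imaginary mode (548i cm-1): the largest share.

Again reactant end, transition state, product end of the path: the labelled atoms' IAO charges, at B3LYP-D3(BJ)/def2-SVP, in e: C6 -0.23, -0.22, -0.25; C1 -0.07, -0.10, -0.08; C2 0.24, 0.15, 0.03; O9 -0.37, -0.44, -0.34; C5 0.05, 0.06, 0.09; C3 -0.23, -0.07, 0.08.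

C3, the alkene carbon of the enol ether that meets the carbonyl oxygen O9, is the atom we circle on the board: the largest shift toward positive charge among the labelled atoms on the way to the transition state is C3's: 0.16 e. Of the whole shift in charge on the labelled atoms about half lies before the transition state. Reactant end of the path, transition state, product end: in that order, the sum of the Wiberg orders of the changing bonds that end at one atom: C3 (O9-C3 and C5-C3): 1.80, 1.61, 1.89, the transition state's the lowest of the three.

For the endo transition state, in which the reacting atoms form a ring of six, we obtain a barrier of 28.4 kcal/mol in electronic energy above the separated molecules at ωB97M-V/def2-TZVP//B3LYP-D3(BJ)/def2-SVP in the gas phase.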